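The first reactant, `[H]/N=[C:2](\C)[OH:6]`, carries on its carbon C2 three things: a methyl group, an imine nitrogen with its hydrogen, and the hydroxyl oxygen O6. The second reactant, `C=[C:5]=[O:4]`, is a cumulated system in which C5 stands between a terminal methylene group and the oxygen O4. The product, `[H]/N=[C:2](\C)[O:4][C:5](=C)[OH:6]`, is one molecule in which O4 bridges C2 and C5, while O6, still bearing its hydrogen, sits on C5 beside the methylene group. Setting the drawn structures side by side gives the list of changes. C5-O6 forms. C2-O4 forms. C2-O6 breaks. C5-O4 drops to a single bond. The four reacting atoms C2, O6, C5 and O4 make up a ring of four atoms at the saddle point, and the labelled reaction is `[H]/N=[C:2](\C)[OH:6].C=[C:5]=[O:4]>>[H]/N=[C:2](\C)[O:4][C:5](=C)[OH:6]`.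

What would one expect of such a four-membered exchange from the structures alone? The forecaster reasoned that the hydroxyl oxygen would bind to the electrophilic middle carbon of the cumulated partner readily. It reasoned that O6 would thereby take on oxonium character, so that its old bond to C2 should stretch. The forecaster thought that the imine nitrogen and the methyl group would stabilise positive charge arising on C2, and that the loosening of the old bond should therefore be favourable. The forecaster judged O4 to be a poor nucleophile that would become a donor only once C5 had been attacked, so the new bond to C2 was expected to remain long. For the energy, the forecaster argued that a four-membered ring, the loss of a carbon-oxygen single bond and the loss of the cumulated pi system should all cost energy, and that the in-plane lone pairs of the two oxygens should ease this cost somewhat.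

The geometry of the saddle point comes next, and the calculation gives C5-O6 at 1.50 Å and C2-O4 at 1.93 Å and C2-O6 at 1.78 Å at the transition state. On the forming bond at C2: the forecast of 2.05 Å for C2-O4 came out 0.12 Å too long, which counts as a hit. On the breaking bond at the same carbon: the forecast of 1.85 Å for C2-O6 came out 0.07 Å too long, which counts as a hit.

Distances alone do not say how far each bond has changed, and for that a convention is needed: by bond order is meant the Wiberg bond order in the IAO basis, by charge the IAO charge, at B3LYP-D3(BJ)/def2-SVP on the data set's geometries. The calculation finds C5-O6 with a bond order of 0.78 at the transition state, C2-O4 with a bond order of 0.34 and C2-O6 with a bond order of 0.47. The former carbonyl bond of the cumulated partner appears as C5-O4 with a bond order of 1.33. On how far each bond at C2 has come: C2-O4 has made 34% of its change in bond order, and C2-O6 has made 57% of its change in bond order. On which of these two is further along: the blind forecast that C2-O6 would be further along than C2-O4 at the transition state holds: at the transition state, C2-O4 is less advanced than C2-O6. For the two forming bonds, at the transition state, C5-O6 is further along than C2-O4. As a measure of the whole ring, the three forming and breaking bonds have made 55% of their change in bond order on average at the transition state, and this is a central transition state. How is the charge spread over the ring? The calculation places 0.41 e on C2 at the transition state and 0.39 e on C5, and on the two oxygens -0.49 e on O4 and -0.39 e on O6.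

How high is the saddle point? For the energies, the level is B3LYP-D3/TZVP in the gas phase and the energies are given in electronic energy, unless something else is named; a barrier is counted from the separate reactants, each as the data set optimised it on its own. The energies are the RGD1 data set's own, at B3LYP-D3/TZVP; the set assigned the saddle point to this reaction with a trained classifier and reports no path followed from it at a DFT level; bond orders and charges are ours, at B3LYP-D3(BJ)/def2-SVP on the data set's geometries. The calculation gives a barrier of 51.9 kcal/mol in electronic energy at B3LYP-D3/TZVP in the gas phase (above the separate reactants, each as the data set optimised it on its own). On this height, the blind forecast of 38.0 kcal/mol for the barrier in electronic energy at B3LYP-D3/TZVP in the gas phase (above the separate reactants, each as the data set optimised it on its own) came out 13.9 kcal/mol too low. The comparison of the two sides comes out as a reaction energy of -1.1 kcal/mol in electronic energy at B3LYP-D3/TZVP in the gas phase (between the molecules of the two sides, each as the data set optimised it on its own). For the back reaction the calculation gives a reverse barrier of 53.0 kcal/mol in electronic energy at B3LYP-D3/TZVP in the gas phase (above the product as the data set optimised it on its own).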